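Look at what sits on the reacting atoms in `CC(C)N1C(=O)[CH:2]=[CH:1]C1=O.C[C:3](=[O:8])[O:10][OH:5]>>CC(C)N1C(=O)[C@H:2]2[C@@H:1](C1=O)[O:5]2.C[C:3]([OH:8])=[O:10]`. C1 and C2 are the two carbons of the ring double bond, and each has a carbonyl group of the imide ring as its neighbour. The ring nitrogen carries an isopropyl group. In the other partner, C3 carries a methyl group, a double bond to O8 and a single bond to O10. O10 is joined to O5, and O5 bears H5.

Which bonds must change? You can read that off the drawing: C2-O5, C1-O5 and H5-O8 form, while O5-H5 and O5-O10 break. C2-C1 drops to a single bond, C3-O8 drops to a single bond, and O10-C3 rises to a double bond.

The step drawn here, read from left to right, is an epoxidation of an alkene by a peracid (the Prilezhaev reaction).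

What would you forecast from the structures alone? The forecaster assumed that O5 would act as an electrophile. It reasoned that the carbonyl groups beside C1 and C2 would draw electron density out of the double bond and that the barrier should go up with that. The forecaster reasoned that oxygen transfer would lead and that C2-O5 would form before H5-O8. The forecaster judged that an electron-poor alkene should shift the transition state later and that a strongly exothermic step should keep it from being very late. The forecaster concluded that the transition state would be central. The forecaster pictured one transition state with a recognisable sequence of oxygen transfer and then proton handover, and it concluded that the path would run in two stages.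

Now walk along the path with me. Two conventions come in here. The level is B3LYP-D3(BJ)/def2-SVP in the gas phase, the energies are given in electronic energy and a barrier is counted from the complex of the two partners, unless something else is named. For the bonds, by bond order is meant the Wiberg bond order in the IAO basis.

Keep your eye on O5 and its neighbours. At 5% of the stretch of the path in which the bonds change, the electronic energy at B3LYP-D3(BJ)/def2-SVP in the gas phase is 13.0 kcal/mol above the complex of the two partners, with C2-O5 at 2.39 Å (bond order 0.05), C1-O5 at 2.39 Å (0.05), H5-O8 at 1.65 Å (0.13), O5-H5 at 1.00 Å (0.72), O5-O10 at 1.47 Å (0.93).

Where does the transition state lie? The transition state is reached at 49% of the stretch of the path in which the bonds change. The blind forecast that the transition state would be central does not hold: judged by how far the bond changes have come at the transition state, 36% on average (under 40% early, over 60% late), the transition state is early; the per cent of the stretch says where it lies on the way, which is another measure.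

How high is the climb? The calculation gives a 36.8 kcal/mol barrier above the complex of the two partners, in electronic energy at ωB97M-V/def2-TZVP//B3LYP-D3(BJ)/def2-SVP in the gas phase. Beside it stands a 27.8 kcal/mol barrier above the complex of the two partners, in electronic energy at B3LYP-D3(BJ)/def2-SVP in the gas phase. The blind forecast of 22.0 kcal/mol for the barrier in electronic energy above the complex of the two partners at B3LYP-D3(BJ)/def2-SVP in the gas phase came out 5.8 kcal/mol too low.

Do the bonds change together or one after the other? Along the path C1-O5 and C2-O5 change together. For the bonds of H5, along the path H5-O8 and O5-H5 change together. Between the peroxide bond and the proton, along the path O5-O10 changes before H5-O8. On the sequence of C2-O5 and H5-O8, the blind forecast that C2-O5 would change before H5-O8 along the path stays open: the calculation does not settle it. The forecast that the path would run in two stages does not hold: the path runs in one stage.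

Now look at H5 and O10 once more, with the bonds to O5 beside them. At 75% of the stretch of the path in which the bonds change, the electronic energy at B3LYP-D3(BJ)/def2-SVP in the gas phase is 11.0 kcal/mol above the complex of the two partners, with C2-O5 at 1.79 Å (bond order 0.68), C1-O5 at 1.78 Å (0.68), H5-O8 at 1.03 Å (0.64), O5-H5 at 1.46 Å (0.22), O5-O10 at 2.07 Å (0.16).

From the point at 75% of that stretch the energy has 53.4 kcal/mol yet to fall to the minimum at the product end of the path. Last comes a reaction energy of -42.4 kcal/mol between the minima at the two ends of the path, in electronic energy at B3LYP-D3(BJ)/def2-SVP in the gas phase.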